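Three bonds are at stake in `C[S@@:2](=[O:1])[CH:8]1CC(CC#N)(CC#N)[CH2:6]1>>C[S:2][OH:1].N#CCC1(CC#N)C[CH:8]=[CH:6]1`: H6-O1 forms, H6-C6 breaks and C8-S2 breaks. C6-C8 rises to a double bond and O1-S2 drops to a single bond in the same step. What has to be known about the starting material? It holds a four-membered carbon ring. Two cyanomethyl groups share one ring carbon, and that carbon is bonded to C6. S2 carries a methyl group and O1, and it is bonded to C8. C6 carries H6, the hydrogen that has to reach O1. The right side shows two molecules: the ring with its new C6-C8 double bond, and a small molecule in which S2 carries the methyl group and O1, and O1 carries the former H6.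

The step drawn here, read from left to right, is a sulfoxide syn elimination.

What stays open once the bonds are settled? How high does the saddle point stand above the reactant? Is that height one number, or does it depend on how the energy is worked out? And where does the path end?

Any height needs its terms. Unless the sentence names something else, read every energy as electronic energy at ωB97M-V/def2-TZVP on geometries from B3LYP-D3(BJ)/def2-SVP in the gas phase and every barrier as measured from the reactant at its lowest located minimum. On those terms, the step faces a 41.0 kcal/mol barrier in electronic energy above the reactant at its lowest located minimum at ωB97M-V/def2-TZVP//B3LYP-D3(BJ)/def2-SVP in the gas phase.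

Does that figure survive a change of method? The fair test keeps the structures and changes only the way their energies are worked out. Level after level on the same structures (the saddle point and the minima on both sides, from B3LYP-D3(BJ)/def2-SVP), the barrier in electronic energy above the reactant at its lowest located minimum in the gas phase reads 29.4 kcal/mol at B3LYP-D3(BJ)/def2-SVP, 33.6 kcal/mol at B3LYP-D3(BJ)/6-31G(d), 34.6 kcal/mol at M06-2X/6-311+G(d,p), 30.7 kcal/mol at PBE0-D3(BJ)/def2-SVP and 41.0 kcal/mol at ωB97M-V/def2-TZVP.

How far does each of these stand from the method that produced the geometries? Three comparisons answer that question.

To begin with, set against B3LYP-D3(BJ)/def2-SVP, B3LYP-D3(BJ)/6-31G(d)//B3LYP-D3(BJ)/def2-SVP raises the barrier, counted from the reactant at its lowest located minimum, by 4.2 kcal/mol; both barriers are in electronic energy in the gas phase.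

Next, set against B3LYP-D3(BJ)/def2-SVP, M06-2X/6-311+G(d,p)//B3LYP-D3(BJ)/def2-SVP raises the barrier, counted from the reactant at its lowest located minimum, by 5.2 kcal/mol; both barriers are in electronic energy in the gas phase.

Finally, set against B3LYP-D3(BJ)/def2-SVP, PBE0-D3(BJ)/def2-SVP//B3LYP-D3(BJ)/def2-SVP raises the barrier, counted from the reactant at its lowest located minimum, by 1.3 kcal/mol; both barriers are in electronic energy in the gas phase.

One question remains: what lies at the far end of the path?

The step carries a 21.3 kcal/mol reaction energy in electronic energy between the minima at the two ends of the path at ωB97M-V/def2-TZVP//B3LYP-D3(BJ)/def2-SVP in the gas phase.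

The path also carries a 12.4 kcal/mol reaction energy in electronic energy between the minima at the two ends of the path at B3LYP-D3(BJ)/def2-SVP in the gas phase.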